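`CC(C)[N+:9](=[CH2:4])[B-:3](F)(F)[CH2:2]/[CH:8]=[CH:7]/C>>CC(C)[N:9]([CH2:4][C@H:7](C)[CH:8]=[CH2:2])[B:3](F)F`

`COC[N+:9](=[CH2:4])[B-:3](F)(F)[CH2:2]/[CH:8]=[CH:7]/C>>COC[N:9]([CH2:4][C@H:7](C)[CH:8]=[CH2:2])[B:3](F)F`

Each of the two reactions drawn here, read from left to right, is a transfer of the allyl group from boron to the imine carbon within the adduct of an allylborane with an imine, over a ring of six, giving an aminoborane.

The two reactions differ at one position: N9 bears an isopropyl group, attached through its central carbon, in the isopropyl member and a methoxymethyl group, attached through its methylene carbon, in the methoxymethyl member. Everything else in the two reactants is the same. In each, N9 carries a formal positive charge and is joined by a double bond to the methylene carbon C4 and by a single bond to B3, which carries a formal negative charge and two fluorines. B3 also holds C2, the methylene end of the allyl unit, in which C8 is double-bonded to C7 and C7 bears a methyl group. The reacting atoms run in a chain of six: C4, N9, B3, C2, C8, C7. In both members C7-C4 forms and C2-B3 breaks. In the same step C8-C2 rises to a double bond, while C7-C8 and N9-C4 each drop to a single bond. The varied group stands on N9, which lies next to C4 of the forming bond and next to B3 of the breaking bond. Each product is an aminoborane without formal charges: N9 holds the varied group, B3 with its two fluorines, and C4. C4 is bonded to C7, which bears the methyl group and a terminal vinyl group made of C8 and C2.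

Gaps of 1.0 kcal/mol or less are left uncalled; one set of geometries, from B3LYP-D3(BJ)/def2-SVP, serves both kinds of energy, and the harmonic frequencies come from there too; either member's barrier starts from the reactant at its lowest located minimum; the barriers are given at B3LYP-D3(BJ)/def2-SVP, in the gas phase, all of them; a zero-point-corrected energy holds the electronic energy and the zero-point energy of the harmonic vibrations. The members are compared by their boat transition states, and the chair ones are left out.

The isopropyl member's barrier stands at 14.1 kcal/mol and the methoxymethyl member's at 9.6 kcal/mol in electronic energy; the methoxymethyl member's is the lower by 4.5 kcal/mol.

In the zero-point-corrected energy, the isopropyl member has a barrier of 14.3 kcal/mol and the methoxymethyl member one of 10.0 kcal/mol: the two lie 4.3 kcal/mol apart, and the methoxymethyl member has the lower barrier.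

The isopropyl member's barrier moves by +0.2 kcal/mol from electronic energy to the zero-point-corrected energy, the methoxymethyl member's by +0.4 kcal/mol; the gap between the two, counted as the methoxymethyl member's barrier less the isopropyl member's, changes from -4.5 kcal/mol to -4.3 kcal/mol, by 0.2 kcal/mol.

Among 101 counted pairs that 97 reactions of the class form, the median size of a barrier's move is 0.3 kcal/mol, that of a gap's move 0.1 kcal/mol; 0.2 kcal/mol or less is the move of eight gaps in ten; the order that is called in electronic energy, in 71 pairs, stands in the zero-point-corrected energy in 69, is turned round in none and is too close to call in 2; the count takes in this pair too.

Where a further pair of the class comes in, the estimate of the gap in the zero-point-corrected energy is the gap in electronic energy, to within 0.2 kcal/mol in eight cases of ten; against a gap's 0.1 kcal/mol, a barrier's own median move is 0.3 kcal/mol: twice as much or more; none of these numbers says how accurate the harmonic treatment is.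

The gap of this pair moves by 0.2 kcal/mol, which lies within the 0.2 kcal/mol that covers eight cases of ten; the order of the two holds, with the methoxymethyl member the lower in electronic energy as in the zero-point-corrected energy.

How often such an estimate holds was counted on some computed cases of the class; for further cases it may hold less often.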